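`CC(=O)[C:4]1=[CH:1][C@H:3]2[C:11](=O)[O:10][C@@H:9]1[C:7](C(F)(F)F)=[CH:2]2`

Notes to self. C4 carries the acetyl group and C7 the trifluoromethyl group, and both of these carbons are bonded to C9, the bridgehead that holds O10. The other bridgehead, C3, holds the lactone carbonyl carbon C11. The six-membered ring runs C4, C1, C3, C2, C7, C9, with C1-C4 and C2-C7 drawn double, and C11 and O10 bridge it from C3 to C9.

As drawn, the step is `CC(=O)[C:4]1=[CH:1][C@H:3]2[C:11](=O)[O:10][C@@H:9]1[C:7](C(F)(F)F)=[CH:2]2>>O=[C:11]=[O:10].CC(=O)[c:4]1[cH:9][c:7](C(F)(F)F)[cH:2][cH:3][cH:1]1`.

As drawn, from left to right, this step is a retro-Diels-Alder loss of carbon dioxide from the bicyclic adduct of a 2-pyrone and an alkyne.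

Two bonds break, C3-C11 and C9-O10, and the bridge leaves as carbon dioxide. What stays behind is a benzene ring with the acetyl and trifluoromethyl groups on it.

The forecaster reasoned that C9-O10 was the weaker of the two bonds. As it stretched, the bridging oxygen should take on carboxylate character, and C9 should spread positive character over the ring. Stretching C3-C11 first would put negative character on C3 and acylium character on C11, and the forecaster judged that far less comfortable. It expected C9-O10 to change before C3-C11 along the path. The acetyl and trifluoromethyl groups next to C9 should disfavour that positive character and push the barrier up, but they should leave the sequence alone. The transition state should be central, with both bridge bonds stretched and neither yet severed. The forecaster expected one continuous motion with a single transition state and no intermediate. The forecaster judged the barrier from other carbon dioxide losses that end in an aromatic product.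

Now the path. Unless something else is named, an energy here is an electronic energy at B3LYP-D3(BJ)/def2-SVP in the gas phase, and a barrier is counted from the minimum at the reactant end of the path. The bond orders are of Wiberg's kind, in the IAO basis and the charges are IAO charges.

Look at the bridge bonds C3-C11 and C9-O10: at 4% of the stretch of the path in which the bonds change the electronic energy at B3LYP-D3(BJ)/def2-SVP in the gas phase is 5.0 kcal/mol above the minimum at the reactant end of the path, with C3-C11 at 1.60 Å (bond order 0.85), C9-O10 at 1.58 Å (0.82).

Where does the transition state lie? The transition state comes at 35% of the stretch of the path in which the bonds change.

On its height, the calculation shows a barrier in electronic energy above the minimum at the reactant end of the path at ωB97M-V/def2-TZVP//B3LYP-D3(BJ)/def2-SVP in the gas phase that comes to 19.1 kcal/mol. Next to it stands a barrier in electronic energy above the minimum at the reactant end of the path at B3LYP-D3(BJ)/def2-SVP in the gas phase that comes to 15.0 kcal/mol. The blind forecast of 27.0 kcal/mol for the barrier in electronic energy above the minimum at the reactant end of the path at B3LYP-D3(BJ)/def2-SVP in the gas phase came out 12.0 kcal/mol too high.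

As for its place on the way, the blind forecast that the transition state would be central holds: the two breaking bonds have made 40% of their change in bond order at the transition state, on average: by that measure (under 40% early, over 60% late) it is central; where it lies on the way, in per cent of the stretch, is another measure.

Do C9-O10 and C3-C11 change together or one after the other? The blind forecast that C9-O10 would change before C3-C11 along the path stays open: the calculation does not settle it.

Over the profile as a whole, the forecast that the path would run in one stage holds: the path has a single stage.

Then look again at C3-C11 and C9-O10: at 95% of the stretch of the path in which the bonds change the electronic energy at B3LYP-D3(BJ)/def2-SVP in the gas phase is 22.1 kcal/mol below the minimum at the reactant end of the path, with C3-C11 at 2.37 Å (bond order 0.08), C9-O10 at 2.31 Å (0.03).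

The point at 95% of that stretch is not the path's end: its energy stands 32.1 kcal/mol above the minimum at the product end of the path. The whole step has a -54.2 kcal/mol reaction energy in electronic energy between the minima at the two ends of the path at B3LYP-D3(BJ)/def2-SVP in the gas phase.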